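Which bonds have to be made and broken in the step `O[CH3:9].C=[C:4](C)[NH2:3]>>C=[C:4](C)[CH2:9]O.[NH3:3]`, and what barrier stands at its saddle point? C9-C4 and H9-N3 have to form; C9-H9 and C4-N3 have to break. The steps classed with this one are steps that start from two molecules, taken from a public data set and computed anew; they share one pattern of bonds with it: a carbon-carbon bond forms, a hydrogen-nitrogen bond forms, a carbon-hydrogen bond breaks and a carbon-nitrogen bond breaks. The class takes in which changing bonds share an atom and leaves out all else in a structure; in size the members go up to 10 non-hydrogen atoms.

One molecule is methanol, `O[CH3:9]`. Its one carbon, C9, bears the hydroxyl oxygen and three hydrogens, and H9 is one of these three. The other molecule is an enamine, `C=[C:4](C)[NH2:3]`. Its inner alkene carbon, C4, is joined by a double bond to a methylene end and by single bonds to a methyl group and to the amino nitrogen N3, which bears two hydrogens. C4 bears no hydrogen. C9 is a saturated carbon, and C4 is a doubly bonded one. Neither molecule carries a formal charge. At the saddle point the reacting atoms C9, H9, N3 and C4 form a ring of four atoms. The products are the allylic alcohol `C=[C:4](C)[CH2:9]O` and ammonia, `[NH3:3]`. New in the alcohol is the carbon-carbon bond C9-C4: C4 now bears C9 where it bore N3, and C9 bears C4 where it bore H9. N3 now bears three hydrogens, the former H9 among them.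

In this class two molecules meet at the saddle point; its barriers here are measured from the separated molecules, at B3LYP-D3(BJ)/def2-SVP, on that level's own geometries and harmonic frequencies, each gas ideal at 1 atm, 298.15 K. To reach a free energy of activation the electronic barrier is corrected for zero-point energy, for thermal enthalpy and, through minus the temperature times its change, for entropy. This step's barrier is 74.7 kcal/mol in electronic energy and 85.2 kcal/mol in free energy: a correction of +10.5 kcal/mol. Taken alone the entropy term amounts to +12.1 kcal/mol; joining two freely moving molecules into one unit at the saddle point trades translation and rotation for vibration. Counted over 130 of the class's steps, the correction has a median of +9.7 kcal/mol; the middle four fifths reach from +8.3 kcal/mol to +11.2 kcal/mol; the step told here lies inside that range. With 9.7 kcal/mol added, the electronic barrier met the barrier in free energy within 1.5 kcal/mol in at least four of five counted steps; the same serves for a further step of the class. Checked on this step itself: 84.4 kcal/mol from the rule, 85.2 kcal/mol from the calculation, a distance of 0.8 kcal/mol, inside the margin.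

How often such an estimate holds was counted on some computed cases of the class; for further cases it may hold less often.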